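The bonds to make and break can all be read by their atom labels from this drawing: `C[Se@@:3](=[O:9])[C:1]1([CH3:8])CCCC1>>C[Se:3][OH:9].C1CC[C:1](=[CH2:8])C1`. The step drawn here, read from left to right, is a selenoxide syn elimination.

Start on the left with `C[Se@@:3](=[O:9])[C:1]1([CH3:8])CCCC1`, a single neutral molecule. Se3 carries a methyl group, the oxygen O9 and the ring carbon C1, and the drawing marks Se3 as a stereocentre. C1 has no hydrogen on it: its four neighbours are Se3, the methyl carbon C8 and two methylene groups of the ring. The ring has five carbon atoms on both sides of the arrow. C8 begins as a plain methyl group with three hydrogens, and H8 is one of them. O9 has no hydrogen on the left of the arrow.

Now the changes. H8 has to get from C8 to O9, so the new bond H8-O9 forms and H8-C8 breaks. C1-Se3 breaks too, which takes the selenium group off the ring carbon. C8-C1 rises to a double bond, and Se3-O9 drops to a single bond. That makes two bonds that break and one that forms, with C8-C1 and Se3-O9 changing their order in the same step. O9 is drawn on Se3 on both sides of the arrow, and the methyl group on selenium stays in place as well.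

One molecule goes in and two come out, and every atom is accounted for. One product is `C[Se:3][OH:9]`, in which Se3 keeps its methyl group and carries O9 as a hydroxyl group, with the former H8 on it. The other is the alkene `[CH2:8]=[C:1]1CCCC1`, in which C8 is a methylene end with two hydrogens left. For someone planning a synthesis, the useful part of the drawing is where the new double bond ends up: between the ring carbon C1 and the carbon C8 outside the ring. The two ring methylene groups next to C1 carry hydrogens as well, and in the step as drawn those stay where they are. The hydrogen that moves comes from the methyl group. The ring bonds stand on neither list of changes, and the ring stays closed.

Energies are electronic, at B3LYP-D3(BJ)/def2-SVP in the gas phase, counted from the minimum at the reactant end of the path; how far a bond has come means the share made of its change in Wiberg bond order between the path's two ends. This step's barrier is 16.8 kcal/mol and its reaction energy -6.9 kcal/mol. The saddle point has H8-O9 at 1.34 Å (bond order 0.36), H8-C8 at 1.28 Å (bond order 0.54) and C1-Se3 at 2.61 Å (bond order 0.37). There the three forming and breaking bonds have come 47% of their way on the mean; in its class, 73 steps computed alike, the median is 46% and eight of ten lie between 44% and 48%: this step lies at the upper edge of that span, within a point of its end. Of these steps the half with a reaction energy of -6.7 kcal/mol or under has its saddle points at a median of 46%, the other half at 47%: within a point of each other: in this class the two halves do not part; this step is of the more downhill half. From class to class: of the 154 classes computed alike, the third whose median reaction energies are the most downhill (-108.0 kcal/mol to -35.0 kcal/mol) has its classes' saddle points at a median of 26%, the middle third 39%, the third at the uphill end (-10.0 kcal/mol to +38.3 kcal/mol) 51%; this step's class, at -6.7 kcal/mol, is of the last third; for related steps textbooks know this direction, the more downhill the earlier the saddle point, as the Hammond postulate. Within 2 points of the median of this step's class: there lie eight of ten or more of its steps, and so much a next step of the class has to allow for. B3LYP-D3(BJ)/def2-SVP puts this step's barrier too low: on the same geometries ωB97M-V/def2-TZVP gives 25.2 kcal/mol.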